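Let us put the two partners on the board. The nitrile oxide is `Fc1cccc([C:5]#[N+:2][O-:1])c1`: a fluorophenyl ring sits on C5, C5 is joined to N2, and N2 carries O1. The alkyne of the methylthio member is `CS[C:8]#[C:6]C`, with a methyl group on C6 and the methylthio group on C8. The alkyne of the bromo member is `C[C:6]#[C:8]Br`, with the same methyl group on C6 and a bromine atom on C8.

The two reactions as drawn are `Fc1cccc([C:5]#[N+:2][O-:1])c1.CS[C:8]#[C:6]C>>CS[c:8]1[c:5](-c2cccc(F)c2)[n:2][o:1][c:6]1C` and `Fc1cccc([C:5]#[N+:2][O-:1])c1.C[C:6]#[C:8]Br>>C[c:6]1[o:1][n:2][c:5](-c2cccc(F)c2)[c:8]1Br`. In each, two bonds form, C5-C8 and O1-C6, and the atoms C5, N2, O1, C6 and C8 close a ring of five atoms. The one change is the group on C8, an atom that gains a bond. In the drawn product that group and the aryl ring on C5 sit on neighbouring ring atoms.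

What should the group on C8 do to the barrier? We start with the reasoning of a forecaster who had the structures alone. The forecaster reasoned that C5 would be the electrophilic end of the dipole and O1 the nucleophilic end. The forecaster reasoned that a methylthio group would push electron density onto C6 and leave C8 poor in it. The forecaster argued that pairing C5 with C8 and O1 with C6 would then be a mismatch. The forecaster thought the methylthio group would also stand in the way of C5 and its aryl ring. The forecaster judged that bromine would polarize the alkyne less and would ask for less room at C5-C8. The forecaster expected the bromo member to have the lower barrier, and it guessed a definite size for the gap.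

Unless something else is named, an energy here is an electronic energy at ωB97M-V/def2-TZVP on geometries from B3LYP-D3(BJ)/def2-SVP in the gas phase and a barrier is counted from the separated molecules. The blind forecast that the bromo member would have the lower barrier does not hold: the barrier in electronic energy above the separated molecules at ωB97M-V/def2-TZVP//B3LYP-D3(BJ)/def2-SVP in the gas phase for the bromo member, 15.6 kcal/mol, is higher than that for the methylthio member, 14.3 kcal/mol. On the size of the gap, the blind forecast of 3.0 kcal/mol for the gap by which the bromo member would lie below the other, both barriers taken in electronic energy above the separated molecules at ωB97M-V/def2-TZVP//B3LYP-D3(BJ)/def2-SVP in the gas phase, came out 4.3 kcal/mol too large. Placed side by side, the barrier in electronic energy above the separated molecules at ωB97M-V/def2-TZVP//B3LYP-D3(BJ)/def2-SVP in the gas phase of the methylthio member lies 1.3 kcal/mol below that of the bromo member.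

Now we walk through the transition state of each member, one bond at a time. Charges are IAO charges and bond orders are Wiberg bond orders in the IAO basis, at B3LYP-D3(BJ)/def2-SVP. The group sits on C8. The bond to ask about next is C5-C8, and beside it O1-C6. C5-C8 and O1-C6 are about equally far along at the transition state of the methylthio member, and C5-C8 and O1-C6 are about equally far along at the transition state of the bromo member. Along the path, the transition state is early in both members. The two members are about the same in the share of its change in bond order that C5-C8 has made, the share of its change in bond order that O1-C6 has made, the charge on C5 and the charge on O1, all at the transition state.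

That leaves the two alkyne carbons, where we set the charges side by side. At C8, the charge on C8 at the transition state of the methylthio member, -0.27 e, is more negative than that at the transition state of the bromo member, -0.24 e. At its partner C6, the charge on C6 at the transition state of the methylthio member, -0.01 e, is more negative than that at the transition state of the bromo member, 0.02 e.

Where does each step end? With the ring closed, the reaction energy in electronic energy between the separate, relaxed molecules of the two sides at ωB97M-V/def2-TZVP//B3LYP-D3(BJ)/def2-SVP in the gas phase for the bromo member, -87.8 kcal/mol, is lower than that for the methylthio member, -85.2 kcal/mol. One more pair of barriers is on the board. The barrier in electronic energy above the separated molecules at B3LYP-D3(BJ)/def2-SVP in the gas phase for the methylthio member, 10.5 kcal/mol, is lower than that for the bromo member, 11.9 kcal/mol.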